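Notes to self on a pair of ring contractions. The parent is `Oc1ccn[nH]1`, going as `O[c:2]1[nH][n:9][cH:5][cH:7]1>>O[C:2]12N[N:9]1[CH:5]=[CH:7]2`; the second member is `Nc1cc(O)[nH]n1`, going as `N[c:5]1[n:9][nH][c:2](O)[cH:7]1>>N[C:5]1=[CH:7][C:2]2(O)N[N:9]12`. Reading the drawings: C2 carries the hydroxyl group and sits beside the ring nitrogen that bears a hydrogen. N9 is the other ring nitrogen, bonded to C5. The new bond is C2-N9, which forms across the five-membered ring and closes a ring of three atoms. The products are `O[C:2]12[CH:7]=[CH:5][N:9]1N2` and `N[C:5]1=[CH:7][C:2]2(O)N[N:9]12`. The one thing varied is the group on C5, hydrogen or amino. C5 is directly attached to N9, an atom that takes on the new bond.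

What would one expect from the structures alone? The forecaster reasoned that the amino group on C5 would be conjugated with the neighbouring N9 in the starting ring and would stabilize the reactant that way. It reasoned that this donation should collapse once N9 turns toward C2. The forecaster thought that donation into the C5-C7 double bond could recover only part of it. It concluded that the amino group would stabilize the reactant more than the transition state, so the hydrogen member should climb less, by a small gap.

Convention for the energies: barriers are counted from the minimum at the reactant end of the path; unless something else is named they are given in electronic energy, in the gas phase, at ωB97M-V/def2-TZVP//B3LYP-D3(BJ)/def2-SVP. On the two barriers: the blind forecast that the hydrogen member would have the lower barrier does not hold: the barrier in electronic energy above the minimum at the reactant end of the path at ωB97M-V/def2-TZVP//B3LYP-D3(BJ)/def2-SVP in the gas phase for the hydrogen member, 91.6 kcal/mol, is higher than that for the amino member, 80.2 kcal/mol. Put as a difference, the calculation gives that the barrier in electronic energy above the minimum at the reactant end of the path at ωB97M-V/def2-TZVP//B3LYP-D3(BJ)/def2-SVP in the gas phase of the amino member lies 11.4 kcal/mol below that of the hydrogen member. On the size of the gap: the blind forecast of 2.0 kcal/mol for the gap by which the hydrogen member would lie below the other, both barriers taken in electronic energy above the minimum at the reactant end of the path at ωB97M-V/def2-TZVP//B3LYP-D3(BJ)/def2-SVP in the gas phase, came out 13.4 kcal/mol too large.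

Now the transition states. For the wording on bonds, bond orders are Wiberg bond orders in the IAO basis, at B3LYP-D3(BJ)/def2-SVP. The bond to ask about is C2-N9, and the calculation finds that the two members are about the same in the C2-N9 distance and the share of its change in bond order that C2-N9 has made, all at the transition state. As for the place on the path, the transition state is central in both members. Where the step ends: the reaction energy in electronic energy between the minima at the two ends of the path at ωB97M-V/def2-TZVP//B3LYP-D3(BJ)/def2-SVP in the gas phase for the hydrogen member, 77.2 kcal/mol, is higher than that for the amino member, 70.3 kcal/mol. For a check at the level of the geometries, the calculation gives a barrier of 97.0 kcal/mol in electronic energy above the minimum at the reactant end of the path at B3LYP-D3(BJ)/def2-SVP in the gas phase for the hydrogen member. Beside it stands a barrier of 84.7 kcal/mol in electronic energy above the minimum at the reactant end of the path at B3LYP-D3(BJ)/def2-SVP in the gas phase for the amino member.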